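Let me read the drawing before anything else. The first member runs like this: `F[C:4]([CH:6]=[CH2:5])=[CH2:7].CN(C)C(=O)C[CH:8]=[O:2]>>CN(C)C(=O)C[C@@H:8]1[CH2:5][CH:6]=[C:4](F)[CH2:7][O:2]1`. The diene is `[CH2:5]=[CH:6][C:4](=[CH2:7])F`, with fluorine on C4. The aldehyde is `CN(C)C(=O)C[CH:8]=[O:2]`, with C8 as its carbonyl carbon and O2 as its oxygen. C5-C8 forms. C7-O2 forms. C8-O2 drops to a single bond. C6-C4 rises to a double bond. C5-C6 and C4-C7 drop to single bonds. The ring in the product has six atoms. The second member keeps that diene and takes `O=CCc1ccc(Br)cc1` as its aldehyde.

So what is the one change? C8 carries a methylene in both members. That methylene carries the dimethylcarbamoyl group in one member and the 4-bromophenyl group in the other. The varied group sits further off: it stands on no reacting atom, but on an atom next to one.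

What could be guessed from this? The forecaster reasoned that a group pulling density from C8 should make the carbonyl a better acceptor toward C5. It reasoned that the dimethylcarbamoyl group would do this through the methylene. The forecaster thought that the dipole of that group would oppose the charge separation in the forming carbon-oxygen bond. To the forecaster the 4-bromophenyl group would be a much weaker acceptor through the methylene. The forecaster argued that contact between the aryl ring and the diene should pull the other way. The forecaster expected the dimethylcarbamoyl member to have the lower barrier. The forecaster reasoned that the remote position of the group would limit the gap.

The setting, unless another is named: electronic energy, ωB97M-V/def2-TZVP//B3LYP-D3(BJ)/def2-SVP, the gas phase, with a barrier measured from the separated molecules. On the direction, the blind forecast that the dimethylcarbamoyl member would have the lower barrier holds: the barrier in electronic energy above the separated molecules at ωB97M-V/def2-TZVP//B3LYP-D3(BJ)/def2-SVP in the gas phase for the dimethylcarbamoyl member, 25.9 kcal/mol, is lower than that for the 4-bromophenyl member, 27.3 kcal/mol. The blind forecast of 1.5 kcal/mol for the gap by which the dimethylcarbamoyl member would lie below the other, both barriers taken in electronic energy above the separated molecules at ωB97M-V/def2-TZVP//B3LYP-D3(BJ)/def2-SVP in the gas phase, came out 0.1 kcal/mol too large, which counts as a hit. In the calculation, the barrier in electronic energy above the separated molecules at ωB97M-V/def2-TZVP//B3LYP-D3(BJ)/def2-SVP in the gas phase of the 4-bromophenyl member lies 1.4 kcal/mol above that of the dimethylcarbamoyl member.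

Now I go to the transition states. The reacting atoms form a ring of six atoms there, endo in both members. The varied group hangs near C8, and I ask about C5-C8, then about C7-O2. By bond order is meant the Wiberg bond order in the IAO basis, at B3LYP-D3(BJ)/def2-SVP. I put the two members side by side: the two members are about the same in the C5-C8 distance, the C7-O2 distance, the share of its change in bond order that C5-C8 has made and the share of its change in bond order that C7-O2 has made, all at the transition state. Along the path, the transition state is central in both members.

Where does the step end? In the computed energies, the reaction energy in electronic energy between the separate, relaxed molecules of the two sides at ωB97M-V/def2-TZVP//B3LYP-D3(BJ)/def2-SVP in the gas phase for the dimethylcarbamoyl member, -26.8 kcal/mol, and that for the 4-bromophenyl member, -27.4 kcal/mol, are about the same.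

I close on the barriers once again: the barrier in electronic energy above the separated molecules at B3LYP-D3(BJ)/def2-SVP in the gas phase for the 4-bromophenyl member, 19.7 kcal/mol, is higher than that for the dimethylcarbamoyl member, 18.2 kcal/mol.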